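`C1CC[S:5]C1.C[CH2:3][Cl:4]`

Sulfur S5 sits between two ring methylene groups, and C3 bears a methyl group and the chlorine Cl4, as the drawn reaction has it: `C1CC[S:5]C1.C[CH2:3][Cl:4]>>C[CH2:3][S+:5]1CCCC1.[Cl-:4]`. The sulfide is a ring of five atoms, four carbons and one sulfur. On the right, S5 holds three carbons and a positive charge, and Cl4 stands alone as an anion. S5-C3 is the new bond; C3-Cl4 breaks. As drawn, from left to right, this step is a bimolecular alkylation of a sulfide by an alkyl halide to a sulfonium salt.

Two things are open. How high is the saddle point between these two sides? And does one saddle point have one barrier height, or does the figure depend on the kind of energy quoted?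

The height needs a convention before it can be stated. Barriers are counted from the separated molecules; unless something else is named they are given in electronic energy, in a conductor-like polarizable continuum model of acetonitrile, at ωB97M-V/def2-TZVP//B3LYP-D3(BJ)/ma-def2-SVP (with p functions on hydrogen); the geometries were optimised in that medium too. For this saddle point the calculation arrives at a barrier of 21.8 kcal/mol in electronic energy above the separated molecules at ωB97M-V/def2-TZVP//B3LYP-D3(BJ)/ma-def2-SVP (with p functions on hydrogen) in a conductor-like polarizable continuum model of acetonitrile.

The bare electronic energy is the starting place. What does zero-point energy do to it? With zero-point energy the step has a barrier of 21.5 kcal/mol in electronic energy with zero-point energy above the separated molecules at ωB97M-V/def2-TZVP//B3LYP-D3(BJ)/ma-def2-SVP (with p functions on hydrogen) in a conductor-like polarizable continuum model of acetonitrile. Going from electronic energy to electronic energy with zero-point energy at B3LYP-D3(BJ)/ma-def2-SVP (with p functions on hydrogen) in a conductor-like polarizable continuum model of acetonitrile moves the barrier, counted from the separated molecules, by 0.3 kcal/mol, which counts as about the same.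

Enthalpy is the next kind. The enthalpy of activation is the difference in enthalpy between the saddle point and the separated molecules, with zero-point energy, thermal energy and the pressure-volume term counted on both sides. Where does the saddle point stand on that scale? The step shows a barrier of 21.9 kcal/mol in enthalpy above the separated molecules at ωB97M-V/def2-TZVP//B3LYP-D3(BJ)/ma-def2-SVP (with p functions on hydrogen) in a conductor-like polarizable continuum model of acetonitrile. Going from electronic energy to enthalpy at B3LYP-D3(BJ)/ma-def2-SVP (with p functions on hydrogen) in a conductor-like polarizable continuum model of acetonitrile moves the barrier, counted from the separated molecules, by 0.1 kcal/mol, which counts as about the same.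

What happens in free energy? With the harmonic treatment, the step has a barrier of 31.3 kcal/mol in free energy (harmonic, 1 atm) above the separated molecules at ωB97M-V/def2-TZVP//B3LYP-D3(BJ)/ma-def2-SVP (with p functions on hydrogen) in a conductor-like polarizable continuum model of acetonitrile. Going from electronic energy to free energy (harmonic, 1 atm) at B3LYP-D3(BJ)/ma-def2-SVP (with p functions on hydrogen) in a conductor-like polarizable continuum model of acetonitrile raises the barrier, counted from the separated molecules, by 9.5 kcal/mol.

Does the treatment of the low modes change that figure? Handled after Grimme, they give a barrier of 32.5 kcal/mol in free energy (low modes after Grimme, 1 atm) above the separated molecules at ωB97M-V/def2-TZVP//B3LYP-D3(BJ)/ma-def2-SVP (with p functions on hydrogen) in a conductor-like polarizable continuum model of acetonitrile. Going from electronic energy to free energy (low modes after Grimme, 1 atm) at B3LYP-D3(BJ)/ma-def2-SVP (with p functions on hydrogen) in a conductor-like polarizable continuum model of acetonitrile raises the barrier, counted from the separated molecules, by 10.7 kcal/mol.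

And the standard state? Taken at the other standard state, the harmonic treatment yields a barrier of 29.4 kcal/mol in free energy (harmonic, 1 M) above the separated molecules at ωB97M-V/def2-TZVP//B3LYP-D3(BJ)/ma-def2-SVP (with p functions on hydrogen) in a conductor-like polarizable continuum model of acetonitrile. Going from electronic energy to free energy (harmonic, 1 M) at B3LYP-D3(BJ)/ma-def2-SVP (with p functions on hydrogen) in a conductor-like polarizable continuum model of acetonitrile raises the barrier, counted from the separated molecules, by 7.6 kcal/mol. With the low modes after Grimme, that state yields a barrier of 30.6 kcal/mol in free energy (low modes after Grimme, 1 M) above the separated molecules at ωB97M-V/def2-TZVP//B3LYP-D3(BJ)/ma-def2-SVP (with p functions on hydrogen) in a conductor-like polarizable continuum model of acetonitrile. Going from electronic energy to free energy (low modes after Grimme, 1 M) at B3LYP-D3(BJ)/ma-def2-SVP (with p functions on hydrogen) in a conductor-like polarizable continuum model of acetonitrile raises the barrier, counted from the separated molecules, by 8.8 kcal/mol.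

Where does the path end?

The step has a -9.2 kcal/mol reaction energy in electronic energy between the minima at the two ends of the path at B3LYP-D3(BJ)/ma-def2-SVP (with p functions on hydrogen) in a conductor-like polarizable continuum model of acetonitrile. The path has a -5.3 kcal/mol reaction energy in electronic energy between the minima at the two ends of the path at ωB97M-V/def2-TZVP//B3LYP-D3(BJ)/ma-def2-SVP (with p functions on hydrogen) in a conductor-like polarizable continuum model of acetonitrile.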